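`C[C:9](=[C:5](N)N)/[C:2](N)=[CH:6]\C`

At the saddle point of this step the reacting atoms form a ring of four atoms, C5, C6, C2 and C9, and that ring is where we start. Let us put the whole step on the board: `C[C:9](=[C:5](N)N)/[C:2](N)=[CH:6]\C>>C[C:9]1=[C:2](N)[CH:6](C)[C:5]1(N)N`. We read the left side along the chain of carbons. C5 carries two amino groups and is double-bonded to C9, which carries a methyl group. C9 is joined by a single bond to C2, which carries one amino group and is double-bonded to C6, and C6 carries a hydrogen and a methyl group. So C5 and C6 are the two ends of a chain of four carbons. On the right side those two ends are bonded, and the molecule has a four-membered ring.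

Now we go bond by bond. C5-C6 is the new bond. C5-C9 drops to a single bond. C2-C9 rises to a double bond, and C2-C6 drops to a single bond.

We have the saddle point and the minima on both sides from optimisations at B3LYP-D3(BJ)/def2-SVP, in gas phase. Every other level on our list is a single point on those structures. Three questions stand open. How high is the barrier to this closure? Where does the product end of the path lie? How far do these numbers differ from one level to the next?

Barriers are counted from the minimum at the reactant end of the path; unless something else is named they are given in electronic energy, in the gas phase, at B3LYP-D3(BJ)/def2-SVP. In the calculation the closure of the ring costs a barrier in electronic energy above the minimum at the reactant end of the path at B3LYP-D3(BJ)/def2-SVP in the gas phase that comes to 41.0 kcal/mol. For the two ends of the path we write down a reaction energy in electronic energy between the minima at the two ends of the path at B3LYP-D3(BJ)/def2-SVP in the gas phase that comes to 13.3 kcal/mol.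

What does the dispersion term do to the barrier? At B3LYP-D3(BJ)/def2-SVP, in electronic energy, the D3(BJ) dispersion term moves the barrier, counted from the minimum at the reactant end of the path, by 0.0 kcal/mol, which counts as about the same.

Let us drop that term and stay with the same basis set, which brings us to B3LYP/def2-SVP. The closure now costs a barrier in electronic energy above the minimum at the reactant end of the path at B3LYP/def2-SVP//B3LYP-D3(BJ)/def2-SVP in the gas phase that comes to 41.0 kcal/mol. The two ends of the path come with a reaction energy in electronic energy between the minima at the two ends of the path at B3LYP/def2-SVP//B3LYP-D3(BJ)/def2-SVP in the gas phase that comes to 12.5 kcal/mol.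

Next on the board is M06-2X/def2-TZVP, again on the same structures. Here the closure costs a barrier in electronic energy above the minimum at the reactant end of the path at M06-2X/def2-TZVP//B3LYP-D3(BJ)/def2-SVP in the gas phase that comes to 44.9 kcal/mol. For the two ends we note a reaction energy in electronic energy between the minima at the two ends of the path at M06-2X/def2-TZVP//B3LYP-D3(BJ)/def2-SVP in the gas phase that comes to 11.4 kcal/mol. Setting this beside our starting entry, going from B3LYP-D3(BJ)/def2-SVP to M06-2X/def2-TZVP//B3LYP-D3(BJ)/def2-SVP, in electronic energy in the gas phase, raises the barrier, counted from the minimum at the reactant end of the path, by 3.9 kcal/mol.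

One more entry remains on our list, and the structures stay as they were. The closure costs a barrier in electronic energy above the minimum at the reactant end of the path at ωB97M-V/def2-TZVP//B3LYP-D3(BJ)/def2-SVP in the gas phase that comes to 43.1 kcal/mol. The two ends of the path carry a reaction energy in electronic energy between the minima at the two ends of the path at ωB97M-V/def2-TZVP//B3LYP-D3(BJ)/def2-SVP in the gas phase that comes to 8.9 kcal/mol. Beside the starting entry once more, going from B3LYP-D3(BJ)/def2-SVP to ωB97M-V/def2-TZVP//B3LYP-D3(BJ)/def2-SVP, in electronic energy in the gas phase, raises the barrier, counted from the minimum at the reactant end of the path, by 2.1 kcal/mol.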